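The drawing to start from: `O=[N+]([O-])c1ccc([C:2]2=[CH:8][C:1](=O)[C@@H:3]2F)cc1>>O=[N+]([O-])c1ccc(/[C:2]([CH:8]=[C:1]=O)=[CH:3]/F)cc1`

On the left sits a ring of four carbons. C1 carries the carbonyl oxygen, C8 carries one hydrogen, C2 carries the para-nitrophenyl group, and C3 carries a fluorine and a hydrogen. C3 is bonded to C1 and to C2, so the carbon with the fluorine stands next to the carbonyl carbon on one side and next to the carbon with the aryl group on the other.

On the right the ring is gone. C1-C3 breaks. C1-C8 rises to a double bond, which leaves C1 with two double bonds, one to oxygen and one to C8. C2-C3 rises to a double bond, and C8-C2 drops to a single bond. The fluorine stays on C3 and the aryl group stays on C2.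

As drawn, from left to right, this step is an electrocyclic ring opening of a cyclobutenone to a vinylketene.

Anyone planning to make or keep this ring has practical questions. How high is the barrier to opening it? Where does the product lie against the reactant? And how much do these numbers depend on the level chosen for the calculation?

The saddle point and the minima on both sides were optimised at B3LYP-D3(BJ)/def2-SVP, and every other level here is a single point on those structures. The level here is B3LYP-D3(BJ)/def2-SVP in the gas phase and the kind of energy electronic energy, save where another is named; a barrier is measured from the reactant at its lowest located minimum. The starting figure for opening the ring is a 33.8 kcal/mol barrier at B3LYP-D3(BJ)/def2-SVP in the gas phase, in electronic energy, above the reactant at its lowest located minimum.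

Swapping the basis set alone gives a 34.4 kcal/mol barrier at B3LYP-D3(BJ)/6-31G(d)//B3LYP-D3(BJ)/def2-SVP in the gas phase, in electronic energy, above the reactant at its lowest located minimum. Keeping the basis set and taking another functional brings a 36.5 kcal/mol barrier at PBE0-D3(BJ)/def2-SVP//B3LYP-D3(BJ)/def2-SVP in the gas phase, in electronic energy, above the reactant at its lowest located minimum. A level with another functional and another basis set as well gives a 37.6 kcal/mol barrier at ωB97X-D/6-311+G(d,p)//B3LYP-D3(BJ)/def2-SVP in the gas phase, in electronic energy, above the reactant at its lowest located minimum.

Now the other end of the path, the open-chain product. The starting figure here is a reaction energy of -3.5 kcal/mol at B3LYP-D3(BJ)/def2-SVP in the gas phase, in electronic energy, between the reactant and the product, each at its lowest located minimum. The basis set swap gives a reaction energy of -1.7 kcal/mol at B3LYP-D3(BJ)/6-31G(d)//B3LYP-D3(BJ)/def2-SVP in the gas phase, in electronic energy, between the reactant and the product, each at its lowest located minimum. The swap of functional gives a reaction energy of 0.4 kcal/mol at PBE0-D3(BJ)/def2-SVP//B3LYP-D3(BJ)/def2-SVP in the gas phase, in electronic energy, between the reactant and the product, each at its lowest located minimum. The last of the levels gives a reaction energy of 0.1 kcal/mol at ωB97X-D/6-311+G(d,p)//B3LYP-D3(BJ)/def2-SVP in the gas phase, in electronic energy, between the reactant and the product, each at its lowest located minimum.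

How far does each barrier stand from the starting figure? Taking the levels in the order used so far, going from B3LYP-D3(BJ)/def2-SVP to B3LYP-D3(BJ)/6-31G(d)//B3LYP-D3(BJ)/def2-SVP, in electronic energy in the gas phase, moves the barrier, counted from the reactant at its lowest located minimum, by 0.6 kcal/mol, which counts as about the same. Next, going from B3LYP-D3(BJ)/def2-SVP to PBE0-D3(BJ)/def2-SVP//B3LYP-D3(BJ)/def2-SVP, in electronic energy in the gas phase, raises the barrier, counted from the reactant at its lowest located minimum, by 2.7 kcal/mol. Finally, going from B3LYP-D3(BJ)/def2-SVP to ωB97X-D/6-311+G(d,p)//B3LYP-D3(BJ)/def2-SVP, in electronic energy in the gas phase, raises the barrier, counted from the reactant at its lowest located minimum, by 3.8 kcal/mol.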